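A cyano group, an amino group, a hydroxyl group and an amide group sit on or next to the reacting atoms of this step, a chain of four carbons, drawn as `N#[C:7][CH:4](N)[CH:9](O)[C:5](N)=O>>N/[CH:4]=[CH:9]/O.N#[C:7][C:5](N)=O`.

By its class are meant the steps of two public data sets, computed anew, that share its pattern of bonds formed, broken and changed in order between the same elements.

Which atom bears what? C7 is the carbon of the cyano group, triply bonded to its nitrogen and singly bonded to C4. C4 bears that cyano group, an amino group and one hydrogen, and it is bonded to C9. C9 bears a hydroxyl group and one hydrogen, and it stands between C4 and C5. C5 is the carbonyl carbon of the amide group: it carries the oxygen, an amino group and the bond to C9. The chain therefore runs C7, C4, C9, C5, with C7 and C5 three bonds apart in the reactant.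

Which bonds are lost? Two single bonds of the chain: C4-C7 breaks, and C9-C5 breaks.

Which bonds are new? C5-C7 forms, joining the two end carbons of the chain, and C9-C4 rises to a double bond. No hydrogen changes its place, and the amino and hydroxyl groups stay on their carbons.

What comes out of the one molecule? Two molecules. One is an alkene with the amino group on C4 and the hydroxyl group on C9. In the other, C5 keeps its oxygen and amino group and now bears the cyano group.

What shape do the reacting atoms take at the saddle point? C4, C9, C5 and C7 form a ring of four atoms there.

The geometries come from B3LYP-D3(BJ)/def2-SVP; the barriers, electronic energies in the gas phase, count from the minimum at the reactant end of the path. This step's barrier is 68.2 kcal/mol at B3LYP/def2-SVP and 67.9 kcal/mol at B3LYP-D3(BJ)/def2-SVP: it moves by -0.3 kcal/mol. Its class, 413 steps computed alike, has a median of -0.5 kcal/mol for that change, with eight of ten from -1.3 kcal/mol to +0.1 kcal/mol: this step lies inside that span. A small median move, -0.5 kcal/mol: what counts on a next step of this class computed alike is the allowance, 0.8 kcal/mol around the barrier at B3LYP/def2-SVP with the median added: it held in eight of ten or more of these steps. For this step the sum is 67.7 kcal/mol and the barrier at B3LYP-D3(BJ)/def2-SVP 67.9 kcal/mol: 0.2 kcal/mol apart, within the allowance; without the median added the miss is 0.3 kcal/mol; this step is itself among the 413 steps counted.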